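At the reactant end of the path stands `C[C:7](=[O:3])[CH:1](N)[C:8](C)=O`, with every bond as drawn. C1 is the middle carbon: it bears the amino group, one hydrogen and two acetyl groups. One acetyl group holds the carbonyl carbon C7 and its oxygen O3, the other holds the carbonyl carbon C8. The product is `C/[C:7]([O:3][C:8](C)=O)=[CH:1]\N`, in which C8 with its methyl group and its own oxygen is bonded to O3 and is detached from C1. Read off the two structures, four bonds are involved. C8-O3 forms. C1-C8 breaks. C1-C7 rises to a double bond, and C7-O3 drops to a single bond. The whole acetyl group thus moves from carbon to oxygen, and the four reacting atoms C1, C7, O3 and C8 close a ring of four atoms at the transition state.

Three questions are open. Where on the path does the transition state lie? Do the bonds change in one sweep or in separate stages? How high is the barrier? Two conventions are needed to follow them: bond orders are Wiberg bond orders in the IAO basis, and the level is B3LYP-D3(BJ)/def2-SVP in the gas phase and the energies are given in electronic energy, unless something else is named; a barrier is counted from the minimum at the reactant end of the path.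

The atom to watch is C8, which is held by C1 and is sought by O3. How do these two contacts stand at a point in the first part of the stretch? In the calculation, at 25% of the stretch of the path in which the bonds change the electronic energy at B3LYP-D3(BJ)/def2-SVP in the gas phase is 36.7 kcal/mol above the minimum at the reactant end of the path, with C8-O3 at 2.05 Å (bond order 0.16), C1-C8 at 1.87 Å (0.69).

The next thing to look at is the top of the profile and the position of C8 between its two partners there. As for the position, the transition state lies at 45% of the stretch of the path in which the bonds change, and judged by how far the bond changes have come, the transition state is central. The computed profile has a barrier of 52.1 kcal/mol in electronic energy above the minimum at the reactant end of the path at B3LYP-D3(BJ)/def2-SVP in the gas phase. A single-point energy on the same geometries yields a barrier of 54.4 kcal/mol in electronic energy above the minimum at the reactant end of the path at ωB97M-V/def2-TZVP//B3LYP-D3(BJ)/def2-SVP in the gas phase.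

The question of stages comes next. According to the computed bond orders, along the path the bonds change in one stage. For the bond to oxygen, C8-O3 reaches half of its change at 47% of the stretch of the path in which the bonds change. For the bond to carbon, C1-C8 reaches half of its change at 40% of that stretch.

What remains is to see where C8 stands just beyond the saddle point, on the side that leads to the product. The quantities to read there are again the two distances from C8, their bond orders and the energy. On that side of the path, at 50% of the stretch of the path in which the bonds change the electronic energy at B3LYP-D3(BJ)/def2-SVP in the gas phase is 50.6 kcal/mol above the minimum at the reactant end of the path, with C8-O3 at 1.70 Å (bond order 0.59), C1-C8 at 2.15 Å (0.26).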